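`C[C:5](Cl)=[C:8]=O.CC(C)[CH:9]=[O:3]>>CC(C)[C@@H:9]1[C@@:5](C)(Cl)[C:8](=O)[O:3]1`

`CC[C:5](C)=[C:8]=O.CC(C)[CH:9]=[O:3]>>CC[C@:5]1(C)[C:8](=O)[O:3][C@H:9]1C(C)C`

Read from left to right, both reactions drawn here are of one class: each is a [2+2] cycloaddition of a ketene with a carbonyl compound to a beta-lactone.

The single change between the two structures lies on C5 of the ketene: the chloro member carries a chloro group there, the ethyl member an ethyl group. That group stands directly on an atom that gains a bond. In both members, C5 also bears a methyl group and is double-bonded to C8, the central ketene carbon, which is double-bonded in turn to an unlabelled oxygen. The partner in both is isobutyraldehyde, whose carbonyl carbon C9 bears a hydrogen and an isopropyl group and is double-bonded to O3. Two bonds form: C5-C9 joins the substituted ketene carbon to the aldehyde carbon, and C8-O3 joins the central ketene carbon to the aldehyde oxygen. In the same step, C5-C8 drops to a single bond and C9-O3 drops to a single bond. The unlabelled oxygen remains on C8 as a carbonyl oxygen. Each product is a four-membered ring. Its ring atoms run C5, C8, O3, C9 and back to C5. In the product, C5 carries the methyl group and the varied group, and C9 carries the hydrogen and the isopropyl group, with both centres drawn as stereocentres.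

The geometries come from B3LYP-D3(BJ)/def2-SVP for both levels; which barrier is the lower is said only for gaps over 1.0 kcal/mol; the kind of energy and the medium stay the same throughout: electronic energy, in the gas phase; the zero of both barriers is the separated molecules. For the chloro member the barrier at B3LYP/def2-SVP is 23.3 kcal/mol, for the ethyl member it is 29.0 kcal/mol; the gap is 5.7 kcal/mol, and the lower barrier is the chloro member's. The chloro member comes to a barrier of 16.5 kcal/mol at B3LYP-D3(BJ)/def2-SVP, the ethyl member to one of 21.7 kcal/mol: the chloro member has the lower barrier, by 5.2 kcal/mol. The chloro member's barrier moves by -6.8 kcal/mol from B3LYP/def2-SVP to B3LYP-D3(BJ)/def2-SVP, the ethyl member's by -7.3 kcal/mol; with its sign, as the ethyl member's barrier less the chloro member's, the gap reads +5.7 kcal/mol and then +5.2 kcal/mol: a move of 0.5 kcal/mol. For the 461 pairs counted in this class, which 357 reactions make up, a single barrier moves by a median of 5.6 kcal/mol, the gap of a pair by a median of 0.7 kcal/mol, signs left aside; eight of ten gaps stay within 1.4 kcal/mol; the order that is called at B3LYP/def2-SVP, in 356 pairs, stands at B3LYP-D3(BJ)/def2-SVP in 318, is turned round in 1 and is too close to call in 37; the count takes in this pair too. Where a further pair of the class comes in, the gap at B3LYP-D3(BJ)/def2-SVP is estimated as the gap at B3LYP/def2-SVP, plus or minus 1.4 kcal/mol in eight cases of ten; against a gap's 0.7 kcal/mol, a barrier's own median move is 5.6 kcal/mol: twice as much or more; these numbers leave aside how near either level comes to the truth. For this pair the gap's move is 0.5 kcal/mol: within the 1.4 kcal/mol that covers eight cases of ten; the chloro member has the lower barrier at B3LYP/def2-SVP and at B3LYP-D3(BJ)/def2-SVP alike: the order holds.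

How often such an estimate holds was counted on some computed cases of the class; for further cases it may hold less often.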